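Read as drawn, `C[C:5](=O)[O:2]/[C:7](C)=[C:9](/CC#N)[C:3](C(F)(F)F)=[O:8]>>C[C:5](=O)[O:8]/[C:3](C(F)(F)F)=[C:9](/CC#N)[C:7](C)=[O:2]` places a methyl group on C7, a trifluoromethyl group on C3 and a cyanomethyl group on C9. The step drawn here, read from left to right, is a 1,5-shift of an acyl group between the two oxygens of an enol ester of a 1,3-dicarbonyl compound. In the reactant, C5 is the carbonyl carbon of an acetyl group, and it is joined to O2 by the single bond O2-C5. O2 links that acetyl group to C7, which also carries the methyl group and is doubly bonded to C9 through C9-C7. C9 stands between C7 and C3: besides the double bond, it holds the methylene end of the cyanomethyl group and the single bond C3-C9. C3 carries the trifluoromethyl group and is doubly bonded to O8 through O8-C3, a ketone carbonyl. The reacting atoms lie in an open chain, O2, C7, C9, C3, O8, with the acetyl carbon C5 attached at O2 and O8 carrying no bond to C5. One bond forms and one breaks: O8-C5 forms and O2-C5 breaks. Four other bonds change order along the chain: C7-O2 rises to a double bond, C9-C7 drops to a single bond, C3-C9 rises to a double bond and O8-C3 drops to a single bond. The methyl group of the acetyl unit, its carbonyl oxygen and the cyanomethyl group take part in none of these changes. New in the product, `C[C:5](=O)[O:8]/[C:3](=[C:9](/CC#N)[C:7](C)=[O:2])C(F)(F)F`, are the ester link from O8 to the acetyl group and the ketone carbonyl at C7, with O2 as its oxygen; C3 now bears the trifluoromethyl group and the ester oxygen O8 on its double bond to C9. Both barriers are electronic energies in the gas phase, counted from the reactant at its lowest located minimum, on geometries from B3LYP-D3(BJ)/def2-SVP. This step's barrier reads 12.7 kcal/mol at B3LYP-D3(BJ)/def2-SVP and 14.5 kcal/mol at ωB97M-V/def2-TZVP, a move by +1.8 kcal/mol. Its class, 160 steps computed alike, has a median of +1.8 kcal/mol for that change, with eight of ten from +1.0 kcal/mol to +2.9 kcal/mol: this step lies inside that span. A next step of this class computed alike: its barrier at B3LYP-D3(BJ)/def2-SVP plus the class's median, give or take 1.1 kcal/mol, is what to expect at ωB97M-V/def2-TZVP: it held in eight of ten or more of these steps. Held against this step: the sum, 14.5 kcal/mol, lies 0.0 kcal/mol from the barrier at ωB97M-V/def2-TZVP, 14.5 kcal/mol: inside the allowance.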